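Read from the drawing, `[N-:8]=[N+:6]=[O:1].COC(OC)[CH:9]=[CH2:5]>>COC(OC)[C@H:9]1[O:1][N:6]=[N:8][CH2:5]1` puts a dimethoxymethyl group on C9, the alkene carbon that also holds one hydrogen, and has C5 as the methylene end of the same double bond. As drawn, from left to right, this step is a 1,3-dipolar cycloaddition of nitrous oxide to an alkene.

What are the two molecules on the left? Nitrous oxide is a chain of three atoms, N8, N6 and O1, with N6 in the middle; N6 carries the positive formal charge, N8 the negative one, and O1 none. The alkene is a three-carbon chain: C5, C9 and the carbon of the dimethoxymethyl group, which bears two methoxy groups and one hydrogen.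

What stands on the right? One molecule with no formal charges, built on a five-membered ring of O1, N6, N8, C5 and C9.

Which bonds are new, and which are gone? Two bonds form: O1-C9 and N8-C5. C9-C5 drops to a single bond and O1-N6 drops to a single bond.

What sits at C9 in the product? It holds four different groups: O1, C5, its hydrogen and the dimethoxymethyl group. The product is drawn with one configuration at this carbon.

Each reaction energy is taken between the separate, relaxed molecules of the two sides; one set of geometries, optimised at B3LYP-D3(BJ)/def2-SVP, serves both levels; the comparison is of electronic energies in the gas phase. This step's reaction energy reads -8.1 kcal/mol at B3LYP/def2-SVP and -12.0 kcal/mol at B3LYP-D3(BJ)/def2-SVP: a shift of -3.9 kcal/mol. Over 152 counted steps of this class, the shift has its median at -5.1 kcal/mol; -6.3 kcal/mol to -3.9 kcal/mol holds eight of ten; among those counted, this step lies at the upper end of that span. On a further step of the class, the reaction energy at B3LYP-D3(BJ)/def2-SVP is estimated as the one at B3LYP/def2-SVP less 5.1 kcal/mol, give or take 1.2 kcal/mol (how far the span above reaches from its median); the margin is on the shift between the two levels alone, not on how accurate either level is. On this step: -8.1 kcal/mol less 5.1 kcal/mol gives -13.2 kcal/mol, where B3LYP-D3(BJ)/def2-SVP gives -12.0 kcal/mol; the difference, 1.2 kcal/mol, is inside the margin.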